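Look at `O=[N+]([O-])c1cccc([C@H:3]2[CH:1]=[CH:2][CH:7]=[CH:6]C2)c1` as drawn. A six-membered ring holds a conjugated diene, C1, C2, C7 and C6, plus one unlabelled methylene carbon and the saturated carbon C3. C3 carries the hydrogen H3 and an aryl ring, and that aryl ring has a nitro group meta to the point of attachment. C3 sits next to C1 at one end of the diene, and the methylene carbon links C3 to C6 at the other end.

The product is `O=[N+]([O-])c1cccc([C:3]2=[CH:1][CH:2]=[CH:7][CH2:6]C2)c1`. H3 has left C3 and now sits on C6, so the H3-C3 bond breaks and the H3-C6 bond forms. The double bonds move along with it. C3-C1 rises to a double bond, C1-C2 drops to a single bond, C2-C7 rises to a double bond, and C7-C6 drops to a single bond. The diene now starts at the carbon that bears the aryl ring, and C6 has become a second methylene carbon. Nothing is added and nothing leaves; one molecule rearranges itself.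

How high is the climb for moving this hydrogen across the ring? And once a figure is quoted, from which starting point is it counted, and with which method?

A convention comes ahead of any figure: what follows is electronic energy at ωB97M-V/def2-TZVP on geometries from B3LYP-D3(BJ)/def2-SVP in the gas phase wherever nothing else is named, with each barrier counted from the reactant at its lowest located minimum. On those terms the hydrogen shift shows a barrier in electronic energy above the reactant at its lowest located minimum at ωB97M-V/def2-TZVP//B3LYP-D3(BJ)/def2-SVP in the gas phase that comes to 41.4 kcal/mol.

The starting point of the count comes next. Following the path back from the saddle point ends at a minimum of its own, and from there the calculation finds a barrier in electronic energy above the minimum at the reactant end of the path at ωB97M-V/def2-TZVP//B3LYP-D3(BJ)/def2-SVP in the gas phase that comes to 41.1 kcal/mol.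

Then the method, with the structures kept as they are: on the geometries optimised at B3LYP-D3(BJ)/def2-SVP, the saddle point's and those of the minima on both sides, the barrier in electronic energy above the reactant at its lowest located minimum in the gas phase comes to 39.1 kcal/mol at B3LYP-D3(BJ)/def2-SVP, 39.8 kcal/mol at B3LYP-D3(BJ)/def2-TZVP, 37.2 kcal/mol at PBE0-D3(BJ)/def2-SVP, 41.8 kcal/mol at ωB97X-D/def2-TZVP and 41.4 kcal/mol at ωB97M-V/def2-TZVP. Each of these can be held against the method that produced the geometries. Going to the bigger basis set, set against B3LYP-D3(BJ)/def2-SVP, B3LYP-D3(BJ)/def2-TZVP//B3LYP-D3(BJ)/def2-SVP moves the barrier, counted from the reactant at its lowest located minimum, by 0.7 kcal/mol, which counts as about the same, both in electronic energy in the gas phase. With another functional, set against B3LYP-D3(BJ)/def2-SVP, PBE0-D3(BJ)/def2-SVP//B3LYP-D3(BJ)/def2-SVP lowers the barrier, counted from the reactant at its lowest located minimum, by 1.9 kcal/mol, both in electronic energy in the gas phase. With a third functional, set against B3LYP-D3(BJ)/def2-SVP, ωB97X-D/def2-TZVP//B3LYP-D3(BJ)/def2-SVP raises the barrier, counted from the reactant at its lowest located minimum, by 2.6 kcal/mol, both in electronic energy in the gas phase.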